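`C1CC1[N+:5](=[CH2:7])[O-:3].O=C(C(F)(F)F)[CH:9]=[CH2:6]`

Two bonds have to be made: C7-C6 forms and O3-C9 forms. No bond of the drawn structures is broken outright. C7-N5 drops to a single bond, and C6-C9 drops to a single bond as well.

Who brings which atoms? The three-atom unit C7, N5, O3 belongs to `C1CC1[N+:5](=[CH2:7])[O-:3]`, where N5 carries a cyclopropyl group and the formal positive charge, and O3 the formal negative charge. The alkene carbons C6 and C9 belong to `O=C(C(F)(F)F)[CH:9]=[CH2:6]`; C9 bears the trifluoroacetyl group, and C6 is the methylene end.

What comes out? The methylene carbon C7 joins the methylene end C6, and O3 joins the substituted carbon C9. The product is `O=C(C(F)(F)F)[C@@H:9]1[O:3][N:5](C2CC2)[CH2:7][CH2:6]1`, in which the ketone group stands on the carbon next to the ring oxygen.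

What does the saddle point look like? There the reacting atoms form a ring of five atoms; its shape is endo, and the enone is s-cis. The saddle point and the minima on both sides of it were optimised at B3LYP-D3(BJ)/def2-SVP in the gas phase. Every other level named below is a single point on those structures.

How are the energies counted? Throughout, barriers are counted from the complex of the two partners; unless something else is named they are given in electronic energy, in the gas phase, at B3LYP-D3(BJ)/def2-SVP.

How high is the barrier at each of the four levels? In the calculation, keeping the structures of the saddle point and of the minima on both sides as B3LYP-D3(BJ)/def2-SVP gave them, the barrier in electronic energy above the complex of the two partners in the gas phase is 9.4 kcal/mol at B3LYP-D3(BJ)/def2-SVP, 10.2 kcal/mol at B3LYP-D3(BJ)/def2-TZVP, 12.9 kcal/mol at M06-2X/6-311+G(d,p) and 11.5 kcal/mol at ωB97X-D/6-311+G(d,p).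

What is released between the two minima? The geometry's own level yields a reaction energy in electronic energy between the minima at the two ends of the path at B3LYP-D3(BJ)/def2-SVP in the gas phase that comes to -17.0 kcal/mol. With the triple-zeta basis set there is a reaction energy in electronic energy between the minima at the two ends of the path at B3LYP-D3(BJ)/def2-TZVP//B3LYP-D3(BJ)/def2-SVP in the gas phase that comes to -13.7 kcal/mol. The third level returns a reaction energy in electronic energy between the minima at the two ends of the path at M06-2X/6-311+G(d,p)//B3LYP-D3(BJ)/def2-SVP in the gas phase that comes to -23.1 kcal/mol. The fourth has a reaction energy in electronic energy between the minima at the two ends of the path at ωB97X-D/6-311+G(d,p)//B3LYP-D3(BJ)/def2-SVP in the gas phase that comes to -22.3 kcal/mol.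

How does each barrier stand against that of the geometry's own level? For the basis set alone, in electronic energy in the gas phase, the change from B3LYP-D3(BJ)/def2-SVP to B3LYP-D3(BJ)/def2-TZVP//B3LYP-D3(BJ)/def2-SVP moves the barrier, counted from the complex of the two partners, by 0.8 kcal/mol, which counts as about the same. Next in the order of levels, in electronic energy in the gas phase, the change from B3LYP-D3(BJ)/def2-SVP to M06-2X/6-311+G(d,p)//B3LYP-D3(BJ)/def2-SVP raises the barrier, counted from the complex of the two partners, by 3.5 kcal/mol. Finally, in electronic energy in the gas phase, the change from B3LYP-D3(BJ)/def2-SVP to ωB97X-D/6-311+G(d,p)//B3LYP-D3(BJ)/def2-SVP raises the barrier, counted from the complex of the two partners, by 2.1 kcal/mol.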